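In `Cl[C:7]([CH:1]=[CH2:9])=[CH2:8].C1CC[C:3](=[S:6])CC1>>Cl[C:7]1=[CH:1][CH2:9][C:3]2(CCCCC2)[S:6][CH2:8]1`, C9-C3 forms and C8-S6 forms: those are the two bonds you have to make. As drawn, from left to right, this step is a hetero-Diels-Alder reaction of a diene with a thiocarbonyl compound. What are the two molecules? The diene, `[CH2:9]=[CH:1][C:7](=[CH2:8])Cl`, is a chain of four carbons, C8, C7, C1 and C9, with the double bonds C7-C8 and C9-C1 joined through the single bond C1-C7. The thiocarbonyl compound, `[S:6]=[C:3]1CCCCC1`, is a six-membered carbon ring in which C3 carries a double bond to sulfur, S6. What sits at the reacting atoms? C8 and C9 are methylene ends, C3 bears two ring methylene carbons, and S6 bears only C3. Chlorine sits on C7, and C1 carries one hydrogen. And what has to give way? C3-S6 drops to a single bond, C7-C8 drops to a single bond, C9-C1 drops to a single bond, and C1-C7 rises to a double bond. What is new in the product, `Cl[C:7]1=[CH:1][CH2:9][C:3]2(CCCCC2)[S:6][CH2:8]1`? You now have a second six-membered ring: C3 is the one carbon shared by both rings, and S6 links it to C8. The two barriers told here count from the separated molecules; in this class two molecules meet at the saddle point; all at B3LYP-D3(BJ)/def2-SVP in the gas phase, the geometries and harmonic frequencies too. Zero-point energy is what a molecule's vibrations keep at absolute zero; a barrier takes in its change from starting point to saddle point. A correction of +1.3 kcal/mol leads from this step's barrier of 8.1 kcal/mol in electronic energy to 9.4 kcal/mol with zero-point energy. +1.4 kcal/mol is the median correction over 148 of the class's steps, and +0.9 kcal/mol to +1.8 kcal/mol holds four in five of them; the step told here lies inside that range. With 1.4 kcal/mol added, the electronic barrier met the barrier with zero-point energy within 0.5 kcal/mol in at least four of five counted steps; the same serves for a further step of the class. This step's own sum, 9.5 kcal/mol, misses the computed 9.4 kcal/mol by 0.1 kcal/mol: inside the margin.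

How often such an estimate holds was counted on some computed cases of the class; for further cases it may hold less often.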